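Exam question: for the step `C[C@H]1[C@H](O)C[C@@H](CCO)[N@H+:8]([C@@:3](Oc2ccccc2)(OC(C)(C)C)[O-:9])[C@H]1c1ccccc1.[nH:11]1[c:2](=[O:10])cccc1>>c1c([C@@H]2[N:8]([C@:3](OC(C)(C)C)(Oc3ccccc3)[OH:9])[C@@H](C[C@@H](O)[C@@H]2C)CCO)cccc1.[n:11]1cccc[c:2]1[OH:10]`, how high is the barrier, and how long are H8-O10 and N11-H11 at the saddle point?

The forecaster could see the structures, the bonds that change, the level and the medium, and it could see no number of the calculation. What happens here is a proton relay through 2-pyridone that turns a zwitterionic tetrahedral adduct into the neutral form. In the substrate, N8 carries H8 and a formal positive charge, and O9 on C3 carries a formal negative charge. C3 also bears a phenoxy group and a tert-butoxy group. In the pyridone, N11 carries H11, and C2 carries O10 through a double bond. Two bonds form, O9-H11 and H8-O10, and two break, N8-H8 and N11-H11.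

The forecaster pictured the pyridone as a bridge between O9 and N8. It reasoned that the separated charges of the substrate would find poor support in the gas phase. The forecaster thought that the alkoxide oxygen O9 would be a very strong base beside an ammonium acid. Neutralising the two charges should therefore be strongly downhill, despite the cost of forming the less favourable tautomer. The forecaster concluded that a step of this kind should have a low barrier. That barrier should mostly reflect a reorganisation of the contacts between the two partners.

For the geometry, the forecaster reasoned that O9 would be the driving force. H11 should therefore run ahead, with N11-H11 stretched at the transition state. H8 should move only once negative charge builds on O10. H8-O10 should therefore be long at the transition state, a close contact and not a formed bond.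

The origin of both energies and geometries is OrbMol v2, a neural network potential. Counting starts at the starting minimum, in gas-phase electronic energy; at the start of the path the molecules lie together as one complex.

For the energy of the whole step, the computation gives a reaction energy that comes to 2.3 kcal/mol between the minima at either end, the products lying together as one complex. The climb comes out as a barrier of 8.4 kcal/mol. The blind forecast of 3.0 kcal/mol for the barrier came out 5.4 kcal/mol too low. The barrier starts from a single conformer and arrangement of the partners, and a lower one may exist.

Now the geometry, one picture at a time. In the reactants both protons sit on nitrogen, with N8-H8 measuring 1.04 Å at the start of the path and an N11-H11 distance of 1.04 Å at the reactant end. In the products both sit on oxygen, with O9-H11 measuring 1.00 Å at the path's product end and an H8-O10 distance of 0.99 Å at the path's product end.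

On the oxygen side of H8, the optimised structure at the saddle point has an H8-O10 separation of 1.37 Å in the transition structure. The forecast of 1.45 Å for H8-O10 was 0.08 Å too long. On the nitrogen side of this proton, the same structure has N8-H8 of length 1.16 Å at the transition state.

The bond orders are of Wiberg's kind, taken from GFN2-xTB. Around H8 the calculation yields N8-H8 with a bond order of 0.59 at the transition state and H8-O10 with a bond order of 0.29. Around H11 stand O9-H11 with a bond order of 0.62 and N11-H11 with a bond order of 0.23. Among the bonds between heavy atoms, the saddle point shows C3-O9 with a bond order of 1.09, N8-C3 with a bond order of 0.85 and O10-C2 with a bond order of 1.34.

The last two distances belong to H11, and the computed geometry has an O9-H11 length of 1.08 Å at the saddle and an N11-H11 distance of 1.49 Å in the transition structure. The guess of 1.30 Å for N11-H11 was 0.19 Å too short. The potential stands in for ωB97M-V with def2-TZVPD. To match DFT on steps of this kind, the energy of the saddle point was lowered by three tenths of a kcal/mol. Zero-point energy is missing from the electronic energies, and a hydrogen moves in this step.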